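In `C/[CH:8]=[C:1](C)\[C:9](C)=[C:3](/C)O>>C[CH:8]1[C:1](C)=[C:9](C)[C:3]1(C)O`, each of the four chain carbons C8, C1, C9 and C3 carries a methyl group. C8 also bears a hydrogen, and C3 also bears the hydroxyl group, which therefore sits directly on one end of the chain. The methyl groups on C1 and C9 stand next to the two ends. The reactant as drawn has double bonds at C1-C8 and C3-C9, with C9-C1 as the single bond between them.

Reading across to the drawn product, C3-C8 forms as a new bond. C3-C9 drops to a single bond. C1-C8 drops to a single bond. C9-C1 rises to a double bond. One bond forms and none breaks. The product as drawn contains a four-membered ring of carbons, and the hydroxyl group and a methyl group share one ring carbon, C3.

From these structures one would expect a reorganisation of four pi electrons, with the two ends of the chain twisting in the same sense. The forecaster reasoned that this twisting would cost energy, and that pressing the ends to a bonding distance would add to that cost. It reasoned that conjugation would be lost at the transition state and that a four-membered ring would be taking shape there. The forecaster thought that the methyl groups and the hydroxyl group would modify this only moderately. The hydroxyl group on C3 should polarise the conjugated system and lower the barrier a little. The forecaster reasoned that the product would lie above the reactant, so the transition state should resemble the product and come late. The forecaster expected one concerted motion through a single transition state with no intermediate on the way.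

The computed path can now be followed. Unless something else is named, an energy here is an electronic energy at B3LYP-D3(BJ)/def2-SVP in the gas phase, and a barrier is counted from the minimum at the reactant end of the path. The bond orders are of Wiberg's kind, in the IAO basis and the charges are IAO charges. The bond to look at here is C3-C8. In the calculation, at 24% of the stretch of the path in which the bonds change the electronic energy at B3LYP-D3(BJ)/def2-SVP in the gas phase is 25.7 kcal/mol above the minimum at the reactant end of the path, with C3-C8 at 2.66 Å (bond order 0.13).

Where does the transition state lie? The transition state lies at 60% of the stretch of the path in which the bonds change. The blind forecast that the transition state would be late does not hold: judged by how far the bond changes have come, the transition state is central. The saddle point stands at a barrier of 39.0 kcal/mol in electronic energy above the minimum at the reactant end of the path at B3LYP-D3(BJ)/def2-SVP in the gas phase. Beside it the calculation places a barrier of 41.1 kcal/mol in electronic energy above the minimum at the reactant end of the path at ωB97M-V/def2-TZVP//B3LYP-D3(BJ)/def2-SVP in the gas phase. On the height of the saddle point, the blind forecast of 37.0 kcal/mol for the barrier in electronic energy above the minimum at the reactant end of the path at B3LYP-D3(BJ)/def2-SVP in the gas phase was 2.0 kcal/mol too low, which counts as a hit. As to the form of the path, the blind forecast that the path would run in one stage holds: the path runs in one stage.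

Then, for the same pair of atoms, at 98% of the stretch of the path in which the bonds change the electronic energy at B3LYP-D3(BJ)/def2-SVP in the gas phase is 19.1 kcal/mol above the minimum at the reactant end of the path, with C3-C8 at 1.67 Å (bond order 0.87). The point at 98% of that stretch is not the path's end: its energy stands 13.2 kcal/mol above the minimum at the product end of the path. The step has a reaction energy in electronic energy between the minima at the two ends of the path at B3LYP-D3(BJ)/def2-SVP in the gas phase that comes to 5.9 kcal/mol.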